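`Clc1ccc(C/[CH:1]=[O+:3]/[BH3-:8])cc1`

The bond to be made is H8-C1 and the bond to be broken is B8-H8, in the reaction `Clc1ccc(C/[CH:1]=[O+:3]/[BH3-:8])cc1>>Clc1ccc(C[CH2:1][O:3][BH2:8])cc1`. On the left, in `[BH3-:8]/[O+:3]=[CH:1]/Cc1ccc(Cl)cc1`, C1 carries one hydrogen, is doubly bonded to O3 and is joined through a methylene group to a ring of six carbons with chlorine at the para position. O3 bears a formal positive charge, and B8, which holds three hydrogens with H8 among them, bears a formal negative charge. On the right, in `[BH2:8][O:3][CH2:1]Cc1ccc(Cl)cc1`, both formal charges are gone: C1 holds two hydrogens, the former H8 among them, and B8 holds two. C1-O3 drops to a single bond. The link between B8 and O3 is drawn single on both sides. The chlorinated ring and the methylene group are drawn alike on both sides as well. Of the three hydrogens on B8, the two others stay on boron, and the hydrogen already on C1 stays on carbon. One bond forms, one bond breaks, and H8 is the one atom that changes its partner. B8 and C1 are both bonded to O3, so H8 passes between two neighbours of one oxygen atom, and the step takes place within one molecule. The step drawn here, read from left to right, is a hydride shift from boron to carbon in the Lewis adduct of a borane and a carbonyl compound.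

For the numbers that come next, energies are given in electronic energy at B3LYP-D3(BJ)/def2-SVP in the gas phase, unless something else is named, and a barrier is counted from the minimum at the reactant end of the path. Likewise, the bond orders are of Wiberg's kind, in the IAO basis. The path starts from the structure on the left, with H8 on B8. Where on the path does the transition state lie? The transition state comes at 1% of the stretch of the path in which the bonds change. Around H8, 1% into the stretch of the path in which the bonds change, the electronic energy at B3LYP-D3(BJ)/def2-SVP in the gas phase stands at 15.5 kcal/mol above the minimum at the reactant end of the path; H8-C1 is 2.11 Å long (bond order 0.05), B8-H8 is 1.24 Å long (0.89). How high does the transition state stand above the reactant end? The calculation gives a barrier in electronic energy above the minimum at the reactant end of the path at B3LYP-D3(BJ)/def2-SVP in the gas phase that comes to 15.5 kcal/mol. Beside it stands a barrier in electronic energy above the minimum at the reactant end of the path at ωB97M-V/def2-TZVP//B3LYP-D3(BJ)/def2-SVP in the gas phase that comes to 13.6 kcal/mol. How far have the bond changes come at the transition state? Judged by how far the bond changes have come at the transition state, 6% on average (under 40% early, over 60% late), the transition state is early; the per cent of the stretch says where it lies on the way, which is another measure. The path runs in one stage. Then, at H8, 74% into the stretch of the path in which the bonds change, the electronic energy at B3LYP-D3(BJ)/def2-SVP in the gas phase stands at 11.9 kcal/mol below the minimum at the reactant end of the path; H8-C1 is 1.14 Å long (bond order 0.79), B8-H8 is 1.75 Å long (0.11). At 74% of that stretch the path is not yet at its end: the energy there lies 26.6 kcal/mol above the minimum at the product end of the path. The step has a reaction energy of -38.5 kcal/mol in electronic energy between the minima at the two ends of the path at B3LYP-D3(BJ)/def2-SVP in the gas phase.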